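`C[C@@]1(CO)C[C@H:4]2[C:8](=O)[O:9][C@@H:7]1[CH:5]=[CH:2]2`

Which bonds have to be made and broken among C2, C4, C5, C7, C8 and O9 in `C[C@@]1(CO)C[C@H:4]2[C:8](=O)[O:9][C@@H:7]1[CH:5]=[CH:2]2>>O=[C:8]=[O:9].C[C@@]1(CO)C[CH:4]=[CH:2][CH:5]=[CH:7]1`?

The step drawn here, read from left to right, is a retro-Diels-Alder loss of carbon dioxide from the bicyclic adduct of a 2-pyrone and an alkene.

What do the two sides hold? The reactant, `C[C@@]1(CO)C[C@@H:4]2[CH:2]=[CH:5][C@H:7]1[O:9][C:8]2=O`, is built on a six-membered carbon ring spanned by an ester bridge. The bridge runs from C4 through the carbonyl carbon C8 to the oxygen O9 and on to C7, and the ring's double bond lies between C2 and C5. The product side holds two molecules: carbon dioxide, `O=C=O`, and the cyclohexadiene `C[C@]1(CO)C=CC=CC1`.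

Which bonds are gone on the product side? Two bonds break, C4-C8 and C7-O9, and both ends of the bridge come free from the ring.

What becomes of the other bonds among these atoms? No bond forms between atoms that stand apart in the reactant. C4-C2 rises to a double bond. C5-C7 rises to a double bond. C2-C5 drops to a single bond. O9-C8 rises to a double bond, which gives C8 its second double bond to oxygen.

What sits at the reacting atoms? Each of the ring carbons C2, C4, C5 and C7 bears one hydrogen and no substituent. The ring's substituents stand on one carbon next to C7: a methyl group and a hydroxymethyl group.

Energies, geometries and harmonic frequencies alike come from B3LYP-D3(BJ)/def2-SVP, gas phase; throughout this class one molecule becomes two; both reaction energies are taken between the separate, relaxed molecules of the two sides, the reactant side's energy being taken off the product side's.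

The correction of this step is -3.9 kcal/mol: its reaction energy is -3.7 kcal/mol in electronic energy and -7.6 kcal/mol with zero-point energy.

Every vibration keeps some energy even at absolute zero, its zero-point energy; where one molecule splits, some of its vibrations turn into translation and rotation of the two parts, which takes from the product side's zero-point energy.

Over 8,144 computed steps of every class in which one molecule becomes two (up to 24 non-hydrogen atoms), the corrections centre on a median of -3.8 kcal/mol, with four in five between -5.0 kcal/mol and -2.4 kcal/mol; where no class is known, take 3.8 kcal/mol off the electronic reaction energy and keep a margin of 1.4 kcal/mol.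

In this one class 384 steps are counted: median correction -3.6 kcal/mol, four fifths of them between -3.8 kcal/mol and -3.1 kcal/mol; the step told here stands under that range.

With the class known, take 3.6 kcal/mol off a further step's electronic reaction energy to get the one with zero-point energy, with a margin of 0.5 kcal/mol (how far that range reaches from its median); what the margin covers is the correction's spread, not the error of a reaction energy.

Here the rule by the count of molecules yields -7.5 kcal/mol and the calculation -7.6 kcal/mol: a gap of 0.1 kcal/mol, inside that rule's margin of 1.4 kcal/mol.

By the class's median, -3.7 kcal/mol less 3.6 kcal/mol, the estimate for this step is -7.3 kcal/mol: a gap of 0.3 kcal/mol to the computed -7.6 kcal/mol, inside the class's margin of 0.5 kcal/mol; the nearer estimate is the coarser one; since the class's margin is the longer side of the class's range, a step beyond the end nearer the median can still lie inside that margin.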